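`CC(C)c1ccc[c:6]([N+:4]#[C-:9])c1`

Let's begin with what has to happen to the bonds. C6-C9 forms and C6-N4 breaks, and that is the whole list: one bond made, one bond lost. Here is the reaction as drawn: `CC(C)c1ccc[c:6]([N+:4]#[C-:9])c1>>CC(C)c1ccc[c:6]([C:9]#[N:4])c1`.

Read the left side with me. You have a six-membered carbon ring, and on that ring C6 carries N4. What does N4 carry? It carries C9, through a triple bond, and the formal charges sit on exactly these two atoms: plus on N4, minus on C9. Now the right side. You see the same ring and the same isopropyl group, with one ring carbon between that group's ring carbon and C6. C6 now carries C9, C9 carries N4 through a triple bond, and the formal charges are gone.

How many molecules take part? One on each side of the arrow. Count the atoms and you find the same set on both sides, connected differently. The ring keeps all six of its atoms, and the bonds of the isopropyl group stay off our list. So the group on C6 keeps its two atoms and swaps the one that touches the ring. The step drawn here, read from left to right, is a rearrangement of an isocyanide to a nitrile.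

Look at C6 for a moment. This one atom sits in both changing bonds, and that makes it the place to watch.

What do you want to know about this step? Where along the path does the transition state lie? Do the two bonds change together or one after the other? Does the path run in one go, or does it pause somewhere? And how high does the energy go?

We need two conventions for the walk: unless something else is named, an energy here is an electronic energy at B3LYP-D3(BJ)/def2-SVP in the gas phase, and a barrier is counted from the minimum at the reactant end of the path. As for the bonds, bond orders are Wiberg bond orders in the IAO basis.

Now walk with me from the reactant end. Keep your eye on C6 and its two neighbours in this story, N4 and C9, and read off each distance and each bond order at our stop. 49% into the stretch of the path in which the bonds change, the electronic energy at B3LYP-D3(BJ)/def2-SVP in the gas phase stands at 39.9 kcal/mol above the minimum at the reactant end of the path; C6-C9 is 1.75 Å long (bond order 0.49), C6-N4 is 1.63 Å long (0.65).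

Where is the top of the climb? The transition state lies at 63% of the stretch of the path in which the bonds change, and judged by how far the bond changes have come, the transition state is late. How high is that top? The climb comes out as a 42.1 kcal/mol barrier in electronic energy above the minimum at the reactant end of the path at B3LYP-D3(BJ)/def2-SVP in the gas phase, and beside it stands a 37.1 kcal/mol barrier in electronic energy above the minimum at the reactant end of the path at ωB97M-V/def2-TZVP//B3LYP-D3(BJ)/def2-SVP in the gas phase.

Is there a resting place anywhere on the way? The path runs in one stage.

Back to the two bonds, then: how far along the path does each reach its midpoint? C6-C9 is half changed at 54% of the stretch of the path in which the bonds change, and C6-N4 is half changed at 57% of that stretch.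

One more stop, on the product side of the transition state. Look at C6 again, and at the same two distances from it. 74% into the stretch of the path in which the bonds change, the electronic energy at B3LYP-D3(BJ)/def2-SVP in the gas phase stands at 40.2 kcal/mol above the minimum at the reactant end of the path; C6-C9 is 1.58 Å long (bond order 0.81), C6-N4 is 1.93 Å long (0.28).

And at 74% of that stretch the path is not yet at its end: the energy there lies 59.4 kcal/mol above the minimum at the product end of the path. For the whole step, the calculation finds a reaction energy in electronic energy between the minima at the two ends of the path at B3LYP-D3(BJ)/def2-SVP in the gas phase that comes to -19.2 kcal/mol.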